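`[H]/N=[C:7](/C)[O:2][CH2:3][C:4]#C`

Note to self, start from the drawing: C7 carries a methyl group, a nitrogen double-bonded to it that bears one hydrogen, and O2; next to O2 sits the methylene carbon C3, and C3 holds C4, the inner carbon of a terminal alkyne. The step as drawn: `[H]/N=[C:7](/C)[O:2][CH2:3][C:4]#C>>[O:2]=[CH2:3].[H]/N=[C:7](/C)[C:4]#C`. A carbon-carbon bond forms, a carbon-carbon bond breaks, a carbon-oxygen bond breaks and a carbon-oxygen single bond becomes a double bond: this step and the other members of its class, steps that start from one molecule, taken from two public data sets and computed anew, share this pattern of bonds. In the steps of one class the same bonds change and the same ones share an atom; the members have at most 10 non-hydrogen atoms. The starting molecule is an open chain, an imidate whose oxygen carries a propargyl group, with no ring anywhere. The reacting atoms run C7, O2, C3, C4 along that chain, and the two ends, C7 and C4, share no bond in the reactant. C7-O2 breaks and C3-C4 breaks, C7-C4 forms, and C3-O2 rises to a double bond. At the saddle point these four atoms form a ring. One molecule gives two. `[CH2:3]=[O:2]` is formaldehyde, with C3 as the sole partner of O2. `[H]/N=[C:7](/C)[C:4]#C` is new in the C7-C4 bond: C7 now bears C4 where O2 stood, beside its methyl group and its nitrogen, and C4 now bears C7 where C3 stood. The geometries come from B3LYP-D3(BJ)/def2-SVP; the barriers, electronic energies in the gas phase, count from the minimum at the reactant end of the path. -1.9 kcal/mol: by so much this step's barrier moves from M06-2X/def2-TZVP, 91.4 kcal/mol, to ωB97M-V/def2-TZVP, 89.5 kcal/mol. Over 107 steps of the class, computed alike, that change has a median of -1.2 kcal/mol; its middle eight tenths run from -2.2 kcal/mol to 0.0 kcal/mol: this step lies inside that span. Take the barrier at M06-2X/def2-TZVP of a next step computed alike and add the median of its class; the barrier at ωB97M-V/def2-TZVP should lie within 1.2 kcal/mol of that: in the class itself that held for eight of ten or more of the steps. Left as it stands, this step's 91.4 kcal/mol at M06-2X/def2-TZVP lies 1.9 kcal/mol from its barrier at ωB97M-V/def2-TZVP; adding the median gives 90.2 kcal/mol and leaves 0.7 kcal/mol: within the allowance. This step is one of the 107 steps counted.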